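I begin where the forecaster began, with the structures alone: `C(c1ccccc1)N/C(Nc1ccc(C#N)cc1)=N\C[C:6](=O)[O-:4].[CH3:2][Cl:5]>>c1(ccc(cc1)C#N)N/C(NCc1ccccc1)=N/C[C:6](=O)[O:4][CH3:2].[Cl-:5]`. The forecaster thought at once of O4 attacking C2 from the side opposite Cl5. The drawing shows an SN2 attack on an alkyl halide by a carboxylate.

I check the drawing. In the substrate O4 carries the negative charge. In the chloromethane C2 is bonded to Cl5. In the product O4 is bonded to C2, and Cl5 stands alone as chloride. So O4-C2 forms and C2-Cl5 breaks. The substrate also has two nitrogen-hydrogen groups.

Now the cost. The forecaster reasoned that the carboxylate would be a fairly weak nucleophile. It expected a loss of stabilisation as O4 committed to bonding. It also expected the nitrogen-hydrogen groups to fold back onto the carboxylate and stabilise it in the reactant. That contact should partly go at the transition state. The forecaster concluded that the barrier would be somewhat above that of a simple carboxylate with no such groups.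

Next, the shape. The forecaster expected a roughly central transition state. O4-C2 should be longer there than in the product, and C2-Cl5 should be longer there than in the reactant.

That is the whole forecast. I set it down and turn to the calculation.

The coordinates and energies are those of a neural network potential, OrbMol v2. I need one convention before any energy: barriers count from the complex of the two partners, in gas-phase electronic energy, except where stated.

How high is the step? The computation gives a 16.7 kcal/mol barrier. The blind guess of 23.0 kcal/mol for the barrier lies 6.3 kcal/mol over the calculated value. The barrier is that of one starting conformer.

Now the bonds at the saddle point. GFN2-xTB provided the Wiberg bond orders and the charges. The two bonds that change partners show O4-C2 with a bond order of 0.36 at the saddle point and C2-Cl5 with a bond order of 0.51. O4 also has its bond to C6, and the same picture has C6-O4 with a bond order of 1.40.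

What about the two partners? The substrate has given up charge at the transition state, and the chloromethane has taken up charge at the transition state.

Now the lengths, and I take the breaking bond on its own. The chloromethane side has a C2-Cl5 separation of 1.81 Å at the reactant end of the path. The computed saddle point has C2-Cl5 measuring 2.26 Å at the saddle point. The guess of 2.17 Å for C2-Cl5 is 0.09 Å shorter than the calculated value.

Then the new bond. The product has O4-C2 at 1.45 Å at the path's product end. The saddle point has O4-C2 at 1.99 Å at the saddle point. The forecast of 1.97 Å for O4-C2 is 0.02 Å shorter than the calculated value. The potential was trained to match ωB97M-V/def2-TZVPD.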